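`C[Si](C)(C)C[C@H:1]([C:5](=[O:3])[O-:10])[N+:9](=[O:2])[O-:4]`

Let us start at the board with C1. It carries four different things: a hydrogen, a methylene with a trimethylsilyl group on it, the carboxylate carbon C5, and the nitrogen N9 of a nitro group. C5 holds O3, drawn double, and O10, drawn single with a negative charge. N9 holds O2, drawn double, and O4, drawn single with a negative charge, and N9 itself bears a positive charge. The carboxylate and the nitro group therefore sit side by side on one carbon, and the silicon sits on the carbon next to C1.

Here is the step as drawn: `C[Si](C)(C)C[C@H:1]([C:5](=[O:3])[O-:10])[N+:9](=[O:2])[O-:4]>>C[Si](C)(C)C/[CH:1]=[N+:9](/[O-:2])[O-:4].[C:5](=[O:3])=[O:10]`.

As drawn, from left to right, this step is a loss of carbon dioxide from a nitroacetate anion.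

One bond is drawn to break, C5-C1, and C5 leaves with O3 and O10 as carbon dioxide. O10-C5 rises to a double bond. C1-N9 rises to a double bond. N9-O2 drops to a single bond, and the drawn product carries negative charges on O2 and O4 and a positive charge on N9. C5-O3 is drawn double on both sides, and N9-O4 is drawn single on both sides. C1 keeps its hydrogen and its methylene. The path runs in one stage.

To talk about energies along this path, we fix our terms: here the level is B3LYP-D3(BJ)/ma-def2-SVP (with p functions on hydrogen) in a conductor-like polarizable continuum model of water, energies are told in electronic energy and a barrier is measured from the minimum at the reactant end of the path, save where something else is named; the geometries were optimised in that medium too. For the bonds, the charges are IAO charges and the bond orders are of Wiberg's kind, in the IAO basis.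

Now we put a finger on C5 and C1. The point at 3% of the stretch of the path in which the bonds change has an electronic energy at B3LYP-D3(BJ)/ma-def2-SVP (with p functions on hydrogen) in a conductor-like polarizable continuum model of water of 3.5 kcal/mol above the minimum at the reactant end of the path, with 1.66 Å for C5-C1 (bond order 0.80).

By what place on the way has C5-C1 made half of its change? C5-C1 has made half of its change by 47% of the stretch of the path in which the bonds change.

Where does the transition state lie? The transition state comes at 69% of that stretch.

How far has the breaking bond changed there? At the transition state the breaking bond stands at 76% of its change in bond order; under 40% counts as early and over 60% as late, so it is late; the per cent of the stretch measures something else, the place on the way.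

And how high does that saddle point stand? The climb comes out as a barrier that comes to 15.6 kcal/mol above the minimum at the reactant end of the path, in electronic energy at B3LYP-D3(BJ)/ma-def2-SVP (with p functions on hydrogen) in a conductor-like polarizable continuum model of water. Beside it stands a barrier that comes to 19.4 kcal/mol above the minimum at the reactant end of the path, in electronic energy at ωB97M-V/def2-TZVP//B3LYP-D3(BJ)/ma-def2-SVP (with p functions on hydrogen) in a conductor-like polarizable continuum model of water.

Then we go back to C5 and C1: the point at 76% of the stretch of the path in which the bonds change has an electronic energy at B3LYP-D3(BJ)/ma-def2-SVP (with p functions on hydrogen) in a conductor-like polarizable continuum model of water of 15.4 kcal/mol above the minimum at the reactant end of the path, with 2.35 Å for C5-C1 (bond order 0.17).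

At 76% of that stretch the path is not yet at its end: the energy there lies 4.4 kcal/mol above the minimum at the product end of the path. The step as a whole carries a reaction energy of 11.0 kcal/mol between the minima at the two ends of the path, in electronic energy at B3LYP-D3(BJ)/ma-def2-SVP (with p functions on hydrogen) in a conductor-like polarizable continuum model of water.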